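The bonds to make and break, read off `COC(=O)C[CH-:9][N+:1](C)(C)[CH2:3][CH3:2]>>[CH2:2]=[CH2:3].COC(=O)C[CH2:9][N:1](C)C`: H2-C9 forms, while H2-C2 and C3-N1 break. As drawn, from left to right, this step is an alpha',beta elimination of a free ammonium ylide over five centres, the ylide carbon taking the beta hydrogen, giving an alkene and a tertiary amine. The reactant is one molecule carrying two formal charges on neighbouring atoms: N1 has the formal plus charge, and C9, bonded straight to it, has the formal minus charge. N1 carries four carbon substituents: two methyl groups, C9, and an ethyl group joined through C3. C2 is the terminal carbon of that ethyl group, and H2 is one of its three hydrogens. C9 bears one hydrogen and a methylene that leads on to a methyl ester group. The bonded path from C9 to H2 runs through N1, C3 and C2. On the product side, C2-C3 rises to a double bond, giving ethene, `[CH2:2]=[CH2:3]`, with C2 and C3 each a methylene end. The amino ester `COC(=O)C[CH2:9][N:1](C)C` has H2 as the new hydrogen on C9, which now bears two hydrogens, and N1 is a neutral amine nitrogen with three carbon substituents. The two barriers are taken from the reactant at its lowest located minimum; one level serves throughout, B3LYP-D3(BJ)/def2-SVP in the gas phase, for geometries and harmonic frequencies too; in this class one molecule passes through the saddle point. A barrier with zero-point energy is the electronic barrier plus the change in the energy that vibrations retain at absolute zero. In electronic energy the barrier is 9.2 kcal/mol, with zero-point energy 6.7 kcal/mol: this step's correction comes to -2.5 kcal/mol. In the 35 steps counted for this class the median correction is -3.2 kcal/mol, four in five from -4.0 kcal/mol to -1.6 kcal/mol; this step's correction lies inside that range. The rule to carry over: electronic barrier less 3.2 kcal/mol gives the barrier with zero-point energy, within 1.6 kcal/mol for at least four in five counted steps. For this step the median correction gives 6.0 kcal/mol, the computed barrier 6.7 kcal/mol: a gap of 0.7 kcal/mol, inside the margin.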